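`CC(C)(C1CC1)[c:3]1[n:1][s:5][c:4](=O)[o:7]1`

The bonds to be broken are C3-O7 and S5-C4, in the labelled reaction `CC(C)(C1CC1)[c:3]1[n:1][s:5][c:4](=O)[o:7]1>>CC(C)(C1CC1)[C:3]#[N+:1][S-:5].O=[C:4]=[O:7]`. As drawn, from left to right, this step is a loss of carbon dioxide from a 1,3,4-oxathiazol-2-one to a nitrile sulfide.

The reactant is a five-membered ring of the atoms C3, N1, S5, C4 and O7, with S5 bonded to N1 and to C4, and O7 bonded to C4 and to C3. C4 carries an exocyclic carbonyl oxygen. C3 carries a carbon substituent: one saturated carbon that bears two methyl groups and a cyclopropyl ring. The drawing has two bonds breaking and none forming, and the single ring opens into two molecules. One product is an open chain in which C3 is joined to N1 by a triple bond. N1 bears a formal positive charge, and S5, the terminal atom, is bonded to N1 alone and bears a formal negative charge. The two charges cancel, so this product is neutral overall, as the reactant is. The other product is carbon dioxide, in which C4 is doubly bonded to O7 and to the former carbonyl oxygen. C4-O7 rises to a double bond.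

The geometries come from B3LYP-D3(BJ)/def2-SVP and stay the same at both levels; the energies are electronic, in the gas phase; by reaction energy is meant the difference between the separate, relaxed molecules of the two sides. The reaction energy of this step is 14.8 kcal/mol at B3LYP-D3(BJ)/def2-SVP, 10.8 kcal/mol at B3LYP-D3(BJ)/def2-TZVP; that is a shift of -4.0 kcal/mol. Within the class, over 261 counted steps, the median shift is -2.9 kcal/mol, with eight of ten between -3.2 kcal/mol and -2.2 kcal/mol; this step, one of those counted, lies under that span. On a further step of the class, take 2.9 kcal/mol off its reaction energy at B3LYP-D3(BJ)/def2-SVP to estimate the one at B3LYP-D3(BJ)/def2-TZVP, allowing 0.7 kcal/mol (how far the span above reaches from its median); such a margin covers the move from one level to the other and says nothing of the error left at the second. Worked on this step, 14.8 kcal/mol less 2.9 kcal/mol makes 11.9 kcal/mol, where B3LYP-D3(BJ)/def2-TZVP gives 10.8 kcal/mol; 1.1 kcal/mol apart, outside the margin.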